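What happens to the atoms in this step, and what can I carry from its barrier to a further step of the same kind?

Start with what sits at the reacting atoms as drawn: `FC(F)(F)[N+:1]([CH-:4][CH:5]=[CH2:9])=[CH2:8]>>FC(F)(F)[N:1]1[CH:4]=[CH:5][CH2:9][CH2:8]1`. The step drawn here, read from left to right, is a 1,5-electrocyclisation of a C-vinyl azomethine ylide. On the left, N1 carries the formal positive charge and the trifluoromethyl group, and it is double-bonded to the methylene end C8. Its third neighbour, C4, carries the formal negative charge and one hydrogen. C4 is joined to the vinyl group, in which C5 is double-bonded to the terminal methylene C9. The two methylene ends, C8 and C9, are the atoms that meet: C8-C9 forms. C4-C5 rises to a double bond, N1-C8 drops to a single bond, and C5-C9 drops to a single bond. The product is a neutral five-membered ring of N1, C4, C5, C9 and C8.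

Every barrier is taken from the reactant at its lowest located minimum; barriers are told in electronic energy, at B3LYP-D3(BJ)/def2-SVP; a solvent model enters by single points alone, on the geometries optimised in the gas phase. This step's barrier stands at 6.2 kcal/mol in a conductor-like polarizable continuum model of acetonitrile and at 5.6 kcal/mol in the SMD (solvation model based on density) continuum model of acetonitrile, a shift of -0.6 kcal/mol with the change of model. Among the steps counted for the class, 169 in all, the median of the shifts is -0.5 kcal/mol, and -0.6 kcal/mol to -0.3 kcal/mol is the span of eight in ten; this step is one of the counted; it lies at the lower edge of that span. When a further step of the class is taken up, the barrier in the SMD model of acetonitrile is estimated as the one in the conductor-like model of acetonitrile less 0.5 kcal/mol, the margin being 0.2 kcal/mol (so far does the span reach from its median); the margin takes up the spread of the shift: how near a continuum model comes to a real solvent is another matter. On the present step 6.2 kcal/mol less 0.5 kcal/mol comes out at 5.7 kcal/mol; the calculation in the SMD model of acetonitrile gives 5.6 kcal/mol, and that leaves 0.1 kcal/mol, inside the margin; the barrier in the conductor-like model of acetonitrile, left as it is, lies 0.6 kcal/mol from the value computed in the SMD model of acetonitrile.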